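Let us start with what stands on the board. The first member is `C=[C:8](C(C)N)[N+:7]#[C-:6]`, the second `C=[C:8](C(C)=O)[N+:7]#[C-:6]`. In both, C8 is an alkenyl carbon that carries a methylene end, the isocyanide nitrogen N7 and one further group. N7 is formally positive and the terminal carbon C6 formally negative. On the way to `C=[C:8](C(C)N)[C:6]#[N:7]` and `C=[C:8](C(C)=O)[C:6]#[N:7]`, C8-C6 forms and C8-N7 breaks, and the three reacting atoms make a ring of three in the transition state. The one thing we change is the group on C8: 1-aminoethyl in one member, acetyl in the other. It sits directly on an atom that takes part in both changing bonds.

What would one expect from the drawings alone? The forecaster pictured C8 as giving electron density toward C6 while its bond to N7 loosens, so that C8 should become electron-poor at the saddle point. It reasoned that a group pulling density out of the vinyl system should make C8 a poorer migrating partner. The forecaster thought that the acetyl group would do just that, and that it would also stabilise the reactant through conjugation. The saturated 1-aminoethyl group was expected to donate mildly, and its amine lone pair might lean toward the deficient centre. The forecaster therefore expected the 1-aminoethyl member to have the lower barrier, though the gap should not be a large one.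

Now we need energies, and a convention for them: barriers are counted from the minimum at the reactant end of the path; unless something else is named they are given in electronic energy, in the gas phase, at ωB97M-V/def2-TZVP//B3LYP-D3(BJ)/def2-SVP. On the effect of the change, the barrier in electronic energy above the minimum at the reactant end of the path at ωB97M-V/def2-TZVP//B3LYP-D3(BJ)/def2-SVP in the gas phase of the acetyl member and that of the 1-aminoethyl member lie 0.2 kcal/mol apart, which counts as about the same. On the ranking of the two barriers: the blind forecast that the 1-aminoethyl member would have the lower barrier does not hold: the barrier in electronic energy above the minimum at the reactant end of the path at ωB97M-V/def2-TZVP//B3LYP-D3(BJ)/def2-SVP in the gas phase for the 1-aminoethyl member, 36.0 kcal/mol, and that for the acetyl member, 36.2 kcal/mol, are about the same.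

Next we look at the two saddle points themselves, which calls for a word on terms: by bond order is meant the Wiberg bond order in the IAO basis, at B3LYP-D3(BJ)/def2-SVP. The group stands on C8, and both changing bonds meet there. For C8-C6 and C8-N7 the calculation finds that the two members are about the same in the mean share of their change in bond order that the two forming and breaking bonds have made, the share of its change in bond order that C8-C6 has made, the share of its change in bond order that C8-N7 has made and the synchronicity, all at the transition state. As for the place along the path, the transition state is central in both members. Where does the step end? The calculation finds that the reaction energy in electronic energy between the minima at the two ends of the path at ωB97M-V/def2-TZVP//B3LYP-D3(BJ)/def2-SVP in the gas phase for the 1-aminoethyl member, -18.8 kcal/mol, and that for the acetyl member, -19.5 kcal/mol, are about the same. At the geometry's own level we have a barrier for the 1-aminoethyl member of 41.1 kcal/mol in electronic energy above the minimum at the reactant end of the path at B3LYP-D3(BJ)/def2-SVP in the gas phase. Beside it the calculation gives a barrier for the acetyl member of 41.7 kcal/mol in electronic energy above the minimum at the reactant end of the path at B3LYP-D3(BJ)/def2-SVP in the gas phase.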